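`[NH:3]=[NH:1].C/[N:8]=[CH:5]/c1cccnc1`

Notes for later: read the drawing before anything else. On one side sits a pair of nitrogens, N3 and N1, joined by a double bond, each with a single hydrogen: H3 on N3, H1 on N1. Those hydrogens are the only groups on that pair. On the other side, N8 carries a methyl group, and C5 carries one hydrogen plus a pyridine ring, attached through a ring carbon. C5 and N8 are joined by a double bond. The whole step as drawn is `[NH:3]=[NH:1].C/[N:8]=[CH:5]/c1cccnc1>>C[NH:8][CH2:5]c1cccnc1.[N:3]#[N:1]`. As drawn, from left to right, this step is a transfer of two hydrogens from cis-diimide to an imine.

Reading the right side against the left: H3 has moved from N3 onto C5, and H1 from N1 onto N8. So H3-C5 and H1-N8 form, and H3-N3 and N1-H1 break. C5-N8 drops to a single bond. N3 and N1 leave as a molecule of their own, drawn with a triple bond. C5 now holds the ring and two hydrogens, N8 the methyl group and H1. Both hydrogens arrive at neighbouring atoms of the same double bond.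

What remains open is how this runs, and for that the numbers need a convention. Energies are given in electronic energy at B3LYP-D3(BJ)/def2-SVP in the gas phase, unless something else is named, and a barrier is counted from the complex of the two partners. And for the bonds, bond orders are Wiberg bond orders in the IAO basis.

Where on the path does the transition state lie? The transition state lies at 38% of the stretch of the path in which the bonds change. How far have the bond changes come there? Judged by how far the bond changes have come at the transition state, 24% on average (under 40% early, over 60% late), the transition state is early; the per cent of the stretch says where it lies on the way, which is another measure. How high is that point? The calculation gives a 3.2 kcal/mol barrier in electronic energy above the complex of the two partners at B3LYP-D3(BJ)/def2-SVP in the gas phase. Right beside it stands a 9.3 kcal/mol barrier in electronic energy above the complex of the two partners at ωB97M-V/def2-TZVP//B3LYP-D3(BJ)/def2-SVP in the gas phase.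

Along the path the bonds change in one stage. Do H3-N3 and H3-C5, the two bonds at H3, change together or one after the other? Along the path H3-N3 and H3-C5 change together. Where does each of them reach the middle of its change? H3-C5 reaches half of its change at 56% of the stretch of the path in which the bonds change, and H3-N3 reaches half of its change at 54% of that stretch. And the two bonds at H1, N1-H1 and H1-N8, where do they reach theirs? N1-H1 reaches half of its change at 45% of that stretch, and H1-N8 reaches half of its change at 45% of that stretch.

Now the path itself, with the four bonds at H3 and H1 to watch: H3-C5 and H3-N3 on one hydrogen, H1-N8 and N1-H1 on the other. 49% into the stretch of the path in which the bonds change, the electronic energy at B3LYP-D3(BJ)/def2-SVP in the gas phase stands at 1.7 kcal/mol below the complex of the two partners; H3-C5 is 1.59 Å long (bond order 0.33), H1-N8 is 1.18 Å long (0.59), H3-N3 is 1.24 Å long (0.55), N1-H1 is 1.39 Å long (0.33). Then H3-C5 and H1-N8 again, the two bonds that form, with H3-N3 and N1-H1 beside them. 98% into that stretch the energy stands at -47.2 kcal/mol; H3-C5 is 1.11 Å long (bond order 0.86), H1-N8 is 1.01 Å long (0.87), H3-N3 is 1.90 Å long (0.05), N1-H1 is 1.88 Å long (0.05). At 98% of that stretch the path is not yet at its end: the energy there lies 13.3 kcal/mol above the minimum at the product end of the path. The step has a reaction energy in electronic energy between the minima at the two ends of the path at B3LYP-D3(BJ)/def2-SVP in the gas phase that comes to -60.5 kcal/mol. For steps of this kind the more reliable ωB97M-V/def2-TZVP puts the reaction energy about 7 kcal/mol lower than B3LYP-D3(BJ)/def2-SVP does, which would make it about -68 kcal/mol for this step.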